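`Fc1ccc([C:5]#[N+:3][CH2-:4])cc1.C[C@@H](Cl)[CH:8]=[O:9]`

Two bonds have to be made, C5-C8 and C4-O9, in `Fc1ccc([C:5]#[N+:3][CH2-:4])cc1.C[C@@H](Cl)[CH:8]=[O:9]>>C[C@@H](Cl)[C@H:8]1[C:5](c2ccc(F)cc2)=[N:3][CH2:4][O:9]1`.

The step drawn here, read from left to right, is a 1,3-dipolar cycloaddition of a nitrile ylide to a carbonyl group.

Partner A is `[CH2-:4][N+:3]#[C:5]c1ccc(F)cc1`, which bears N3, C4 and C5, and partner B is `C[C@@H](Cl)[CH:8]=[O:9]`, which bears C8 and O9. On partner A the two reacting ends are C5 and C4, with N3 between them. C5 carries the fluorophenyl ring and C4 is the methylene end. On partner B, C8 is the aldehyde carbon, and chlorine and a methyl group stand on the carbon next to it. C8-O9 drops to a single bond, N3-C5 drops from a triple to a double bond, and the product holds a five-membered ring.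

How long are the two new bonds at the saddle point? The optimised structure has 2.12 Å for C5-C8 and 2.40 Å for C4-O9 at the transition state.

Which of them has come further? By bond order is meant the Wiberg bond order in the IAO basis, by charge the IAO charge, at B3LYP-D3(BJ)/def2-SVP. In the calculation, at the transition state, C4-O9 is less advanced than C5-C8: the bond order of C5-C8 at the transition state, 0.40, is larger than that of C4-O9, 0.17. In terms of progress, C5-C8 has covered 35% of the way to its product bond order at the transition state, while C4-O9 has covered 16% of the way to its product bond order.

Where between the two ends does the saddle point lie? On average the two forming bonds stand at 25% of their change in bond order, and this is an early transition state. Does anything stop on the way to the ring? The path has a single stage.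

What happens to the charge on the two atoms of the carbon-oxygen bond being made? For the methylene end the calculation has -0.24 e on C4 at the reactant end of the path and -0.12 e on C4 at the transition state. For the oxygen it has -0.41 e on O9 at the reactant end of the path and -0.50 e on O9 at the transition state.

How high is the climb? Barriers are counted from the complex of the two partners; unless something else is named they are given in free energy (harmonic, 1 atm), in the gas phase, at ωB97M-V/def2-TZVP//B3LYP-D3(BJ)/def2-SVP. The climb comes out as a barrier in free energy (harmonic, 1 atm) above the complex of the two partners at ωB97M-V/def2-TZVP//B3LYP-D3(BJ)/def2-SVP in the gas phase that comes to 6.2 kcal/mol.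

What does it cost to bend each partner into shape? The electronic distortion energy of partner A at B3LYP-D3(BJ)/def2-SVP in the gas phase, 9.9 kcal/mol, and that of partner B, 9.9 kcal/mol, are about the same. Against this cost stands an electronic interaction energy of -26.1 kcal/mol between the two distorted partners at the transition state at B3LYP-D3(BJ)/def2-SVP in the gas phase.

Where does the step end? The path closes with a reaction energy in free energy (harmonic, 1 atm) between the minima at the two ends of the path at ωB97M-V/def2-TZVP//B3LYP-D3(BJ)/def2-SVP in the gas phase that comes to -48.5 kcal/mol.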